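Groups at the reacting atoms first, as drawn in `C=[C:8](C)[CH:9](C)[CH2:6][O:7]O>>C[CH:9]=[CH2:6].C=[C:8](C)[O:7]O`. The bonds that change in this step: a carbon-oxygen bond forms, a carbon-carbon bond breaks, a carbon-oxygen bond breaks and a carbon-carbon single bond becomes a double bond; the members of its class, steps that start from one molecule, drawn from two public data sets and recomputed here, share this pattern. The class takes in which changing bonds share an atom and leaves out all else in a structure; in size the members go up to 10 non-hydrogen atoms. The reactant `C=[C:8](C)[CH:9](C)[CH2:6][O:7]O` is an open-chain alkenyl hydroperoxide. C8 is an alkene carbon: it bears a methyl group and a double bond to a terminal methylene, and its remaining bond goes to C9. C9 is a saturated carbon with one hydrogen and a methyl group, and it links C8 to C6. C6 is a methylene carbon that carries O7, and O7 carries the terminal hydroxyl group, so the oxygen bound to carbon is the inner oxygen of the peroxide unit. The four reacting atoms lie in a row along the chain: C8, C9, C6, O7. In the same step C9-C8 breaks, C6-O7 breaks, C8-O7 forms and C9-C6 rises to a double bond. The reacting atoms form a ring of four atoms at the saddle point. One molecule gives two. Propene, `[CH2:6]=[CH:9]C`, has the new double bond: C9 now bears its methyl group, one hydrogen and C6, and C6 is a terminal methylene. The other product, `C=[C:8](C)[O:7]O`, is a vinyl hydroperoxide, where C8 now bears O7 in the place that C9 held. Both barriers are electronic energies in the gas phase, counted from the minimum at the reactant end of the path, on geometries from B3LYP-D3(BJ)/def2-SVP. This step's barrier is 88.4 kcal/mol at M06-2X/def2-TZVP and 86.6 kcal/mol at ωB97M-V/def2-TZVP: it moves by -1.8 kcal/mol. In its class, 343 steps computed alike, the same change comes to -2.2 kcal/mol in the median and to between -3.1 kcal/mol and -0.5 kcal/mol in eight of ten: this step lies inside that span. For a next step computed alike expect the barrier at ωB97M-V/def2-TZVP within 1.7 kcal/mol of its barrier at M06-2X/def2-TZVP plus the class's median: of the steps counted, eight of ten or more bear that out. Left as it stands, this step's 88.4 kcal/mol at M06-2X/def2-TZVP lies 1.8 kcal/mol from its barrier at ωB97M-V/def2-TZVP; with the median added the sum reads 86.2 kcal/mol and misses by 0.4 kcal/mol: within the allowance. The 343 steps counted include this step.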